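The forecaster could see the structures of the two molecules and of the product, the bonds that change, the level of theory and the medium, and it saw no number of the calculation. The reaction as drawn is `CS[c:2]1o[cH:3][cH:6][cH:8]1.C1COC([CH:5]=[O:7])O1>>CS[C@@:2]12O[C@@H:3]([CH:6]=[CH:8]1)[O:7][C@H:5]2C1OCCO1`. The step drawn here, read from left to right, is a hetero-Diels-Alder reaction of a diene with a heterodienophile. Partner A is `CS[c:2]1[cH:8][cH:6][cH:3]o1`, which bears C2, C3, C6 and C8, and partner B is `[O:7]=[CH:5]C1OCCO1`, which bears C5 and O7.

In partner A the five-membered ring holds one oxygen, flanked by C2 and C3; C2 carries the methylthio group, C3 carries a hydrogen, and C6 and C8 complete the ring. In partner B, C5 is the aldehyde carbon, double-bonded to O7 and joined to the acetal carbon of the dioxolane ring. Two bonds form, C2-C5 and C3-O7, and they close a six-membered ring made of C2, C5, O7, C3, C6 and C8, with the old ring oxygen as a one-atom bridge between C2 and C3. In the product, C8-C6 rises to a double bond, while C2-C8, C6-C3 and C5-O7 each drop to a single bond.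

The forecaster reasoned that C5 would be the strongly electrophilic centre and that the sulfur-bearing C2 could stabilize positive character on the ring side. It expected such a polarized pair to react unequally, with C2-C5 clearly more advanced at the transition state and C3-O7 lagging and still quite long. The forecaster argued that three costs would build the barrier: the ring should pay for giving up its conjugated system, a carbonyl should be a poor dienophile compared with an alkene, and bringing two molecules together should cost a large amount of entropy. The forecaster judged that overall bonding would stand roughly halfway between reactants and product; it reasoned that no strong driving force would shift the transition state from a central position.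

The path runs in one stage, through a saddle point with a single imaginary frequency of 504i cm-1. The optimised structure has C2-C5 at 1.86 Å at the transition state. The forecast of 2.10 Å for C2-C5 came out 0.24 Å too long. Across the new ring it has C3-O7 at 1.98 Å. The forecast of 2.35 Å for C3-O7 came out 0.37 Å too long. The path goes on to C2-C5 at 1.57 Å at the product end of the path and C3-O7 at 1.45 Å.

The bond orders are of Wiberg's kind, in the IAO basis and the charges are IAO charges, at B3LYP-D3(BJ)/def2-SVP. The forming bonds show a C2-C5 bond order of 0.58 at the transition state and a C3-O7 bond order of 0.39. The old ring answers with a C8-C6 bond order of 1.62, a C2-C8 bond order of 1.17 and a C6-C3 bond order of 1.23. The carbonyl bond shows a C5-O7 bond order of 1.33. C2-C5 has made 63% of its change in bond order, and C3-O7 has made 43% of its change in bond order. A single figure for the pair is a synchronicity of 0.81 at the transition state. On average the two forming bonds stand at 53% of their change in bond order at the transition state. The blind forecast that the transition state would be central holds: the transition state is central.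

The height of the climb comes next. Unless something else is named, an energy here is a free energy (harmonic, 1 atm) at ωB97M-V/def2-TZVP on geometries from B3LYP-D3(BJ)/def2-SVP in the gas phase and a barrier is counted from the separated molecules. The calculation assigns the step a reaction energy that comes to 14.8 kcal/mol between the separate, relaxed molecules of the two sides, in free energy (harmonic, 1 atm) at ωB97M-V/def2-TZVP//B3LYP-D3(BJ)/def2-SVP in the gas phase. The barrier in free energy (harmonic, 1 atm) above the separated molecules in the gas phase, always with the saddle point and the minima on both sides as optimised at B3LYP-D3(BJ)/def2-SVP, comes to 34.6 kcal/mol at B3LYP-D3(BJ)/def2-SVP, 40.4 kcal/mol at B3LYP-D3(BJ)/def2-TZVP, 38.6 kcal/mol at M06-2X/def2-TZVP, 38.8 kcal/mol at ωB97X-D/6-311+G(d,p) and 37.1 kcal/mol at ωB97M-V/def2-TZVP. The blind forecast of 33.0 kcal/mol for the barrier in free energy (harmonic, 1 atm) above the separated molecules at ωB97M-V/def2-TZVP//B3LYP-D3(BJ)/def2-SVP in the gas phase came out 4.1 kcal/mol too low.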